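The bonds to be made and broken are read from the labelled reaction: `C/[CH:6]=[N+:3](/C)[O-:7].Fc1ccc([C:2](c2ccccc2)=[S:4])cc1>>C[C@H:6]1[N:3](C)[O:7][C@@:2](c2ccccc2)(c2ccc(F)cc2)[S:4]1`. The step drawn here, read from left to right, is a 1,3-dipolar cycloaddition of a nitrone to a thiocarbonyl group. The other way round in which these two partners could join is not computed here, so this calculation says nothing on which way round is preferred.

One partner is the nitrone `C/[CH:6]=[N+:3](/C)[O-:7]`, a chain of three atoms, C6, N3 and O7, with a formal positive charge on N3 and a formal negative charge on O7. The other partner is the thiocarbonyl compound `Fc1ccc([C:2](c2ccccc2)=[S:4])cc1`, in which C2 and S4 share a double bond. On the product side stands one molecule, `C[C@H:6]1[N:3](C)[O:7][C@@:2](c2ccccc2)(c2ccc(F)cc2)[S:4]1`, and it carries no formal charge. Two bonds form: C6-S4 joins the carbon end of the nitrone to the sulfur, and O7-C2 joins the nitrone oxygen to the thiocarbonyl carbon. C6-N3, double in the nitrone, drops to a single bond, and S4-C2, double in the thiocarbonyl compound, drops to a single bond as well. Neither of these two pairs of atoms comes apart. The product holds a five-membered ring of two carbons, one nitrogen, one oxygen and one sulfur. A methyl group sits on C6 beside one hydrogen, and another methyl group sits on N3. C2 bears two different aryl groups, a phenyl ring and a para-fluorophenyl ring. C6 and C2 are both stereocentres in the product, and the drawing fixes the configuration of each.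

The class is one in which two molecules become one; the level is B3LYP-D3(BJ)/def2-SVP in the gas phase, for geometries and harmonic frequencies too; each reaction energy is the difference between the separate, relaxed molecules of the two sides: what the product side has, less what the reactant side has. This step has an electronic reaction energy of -20.2 kcal/mol; with zero-point energy it stands at -17.7 kcal/mol: a correction of +2.5 kcal/mol. Joining two molecules into one turns part of their free motion into vibrations; each vibration holds zero-point energy even at absolute zero, and the product side carries more of that energy. Class aside, over 22,029 computed steps in which two molecules become one, none larger than 28 non-hydrogen atoms, the middle one of the corrections is +4.5 kcal/mol; four in five stay between +3.4 kcal/mol and +5.6 kcal/mol; without a class to go by, the estimate is the electronic reaction energy plus 4.5 kcal/mol, give or take 1.1 kcal/mol. That margin comes from the classes counted, most of them cycloadditions, and holds less often outside them. In this class by itself 40 steps are counted: a median correction of +3.5 kcal/mol, with four in five from +2.9 kcal/mol to +4.0 kcal/mol; the step told here stands under that range. On a further step of the class the estimate of the reaction energy with zero-point energy is its electronic reaction energy plus 3.5 kcal/mol, give or take 0.6 kcal/mol, that range's farthest reach from its median; a margin here is on the correction alone, not on the reaction energy's own accuracy. On this step the coarser rule gives -15.7 kcal/mol against -17.7 kcal/mol computed: 2.0 kcal/mol apart, outside the coarser rule's margin of 1.1 kcal/mol. The class's rule, worked likewise: -20.2 kcal/mol plus 3.5 kcal/mol gives -16.7 kcal/mol, 1.0 kcal/mol from the computed -17.7 kcal/mol, outside the class's margin of 0.6 kcal/mol; here the class's rule comes nearer.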